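Start with what is drawn, before any energy. In `Cl[c:6]1o[cH:5][cH:9][cH:7]1` the chlorine sits on C6, beside the ring oxygen, while C5 on the other side of that oxygen carries a hydrogen. C7 and C9 complete the five-membered ring. In `O=C(C(F)(F)F)[CH:3]=[CH2:8]` the carbonyl group, with its trifluoromethyl group, stands on C3, and C8 is the methylene end. So one reacting carbon on each partner bears a substituent, and the other does not.

Which carbon meets which? Two pairings are open. The ortho pairing forms C6-C3 and C5-C8, and the meta pairing forms C6-C8 and C5-C3. Each pairing comes as endo and as exo, which gives the exo ortho, endo meta, endo ortho and exo meta paths. On all four, two bonds form, C7-C9 rises to a double bond, and C6-C7, C9-C5 and C3-C8 each drop to a single bond. At each transition state the reacting atoms form a ring of six atoms.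

What should one expect from these structures? The forecaster reasoned that the chlorine and the ring oxygen would enlarge the orbital coefficient at C5. The terminal carbon C8 should carry the largest coefficient of the accepting orbital. The forecaster expected that pairing C5 with C8 would give the best overlap, and that both ortho paths would lie below both meta paths. The meta pairing should join C5 to C3, the internal carbon with the smaller coefficient. Within each pairing, endo should lie below exo. An endo carbonyl over the developing C7-C9 alkene was expected to give a stabilising overlap. The forecaster judged that this gap would be smaller than the one between ortho and meta. The forecaster expected that the barriers would rise in the order endo ortho, exo ortho, endo meta, exo meta.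

Energies are given in electronic energy at ωB97M-V/def2-TZVP//B3LYP-D3(BJ)/def2-SVP in the gas phase, unless something else is named, and a barrier is counted from the separated molecules. As for the order of the four paths, the blind forecast that the barriers would rise in the order the endo ortho path, the exo ortho path, the endo meta path and the exo meta path does not hold: in rising order of the barrier in electronic energy above the separated molecules at ωB97M-V/def2-TZVP//B3LYP-D3(BJ)/def2-SVP in the gas phase: the endo ortho path, 11.9 kcal/mol; the endo meta path, 13.0 kcal/mol; the exo meta path, 15.3 kcal/mol, and the exo ortho path, 15.4 kcal/mol, about the same.

How wide is the spread? The four paths span a range of 3.5 kcal/mol between the lowest and the highest value of the barrier in electronic energy above the separated molecules at ωB97M-V/def2-TZVP//B3LYP-D3(BJ)/def2-SVP in the gas phase in the series. What of the two endo paths? The endo ortho path is favoured over the endo meta path, of the paths computed. By how much? In the calculation, the barrier in electronic energy above the separated molecules at ωB97M-V/def2-TZVP//B3LYP-D3(BJ)/def2-SVP in the gas phase of the endo meta path lies 1.1 kcal/mol above that of the endo ortho path. And what separates the two exo paths from the endo ortho path? The barrier in electronic energy above the separated molecules at ωB97M-V/def2-TZVP//B3LYP-D3(BJ)/def2-SVP in the gas phase of the exo ortho path lies 3.5 kcal/mol above that of the endo ortho path. Next to that stands the other exo path: the barrier in electronic energy above the separated molecules at ωB97M-V/def2-TZVP//B3LYP-D3(BJ)/def2-SVP in the gas phase of the exo meta path lies 3.4 kcal/mol above that of the endo ortho path.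

A barrier alone says nothing about the shape of the saddle point, and that has to be asked separately. Charges are IAO charges and bond orders are Wiberg bond orders in the IAO basis, at B3LYP-D3(BJ)/def2-SVP. How far has each new bond come? Begin with lengths of 2.58 Å for C6-C3 and 1.89 Å for C5-C8 at the transition state of the exo ortho path. There, C5-C8 is further along than C6-C3 at the transition state of the exo ortho path. The transition state of the exo ortho path is central.

What of the meta pairing? The optimised structure has lengths of 1.91 Å for C6-C8 and 2.55 Å for C5-C3 at the transition state of the endo meta path, and C6-C8 is further along than C5-C3 at the transition state of the endo meta path. The transition state of the endo meta path is early.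

Back on the ortho pairing, the computed geometry has lengths of 2.75 Å for C6-C3 and 1.89 Å for C5-C8 at the transition state of the endo ortho path. At the transition state of the endo ortho path, C6-C3 is less advanced than C5-C8. The transition state of the endo ortho path is early.

That leaves lengths of 1.93 Å for C6-C8 and 2.46 Å for C5-C3 at the transition state of the exo meta path. At the transition state of the exo meta path, C6-C8 is further along than C5-C3, and the transition state of the exo meta path is central.

What do the charges on the two alkene carbons look like across the pairings? One structure has C3 with a charge of -0.26 e at the transition state of the endo ortho path and C8 with a charge of -0.22 e. Its meta counterpart has C3 with a charge of -0.25 e at the transition state of the endo meta path and C8 with a charge of -0.23 e.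

Where does each path end? The product `O=C([C@H]1C[C@@H]2C=C[C@@]1(Cl)O2)C(F)(F)F` comes with a reaction energy of -15.3 kcal/mol in electronic energy between the separate, relaxed molecules of the two sides at ωB97M-V/def2-TZVP//B3LYP-D3(BJ)/def2-SVP in the gas phase on the exo ortho path. For `O=C([C@@H]1C[C@]2(Cl)C=C[C@H]1O2)C(F)(F)F` the calculation has a reaction energy of -17.5 kcal/mol in electronic energy between the separate, relaxed molecules of the two sides at ωB97M-V/def2-TZVP//B3LYP-D3(BJ)/def2-SVP in the gas phase on the endo meta path. The product `O=C([C@H]1C[C@H]2C=C[C@]1(Cl)O2)C(F)(F)F` stands at a reaction energy of -15.9 kcal/mol in electronic energy between the separate, relaxed molecules of the two sides at ωB97M-V/def2-TZVP//B3LYP-D3(BJ)/def2-SVP in the gas phase on the endo ortho path. Its partner `O=C([C@H]1C[C@]2(Cl)C=C[C@H]1O2)C(F)(F)F` stands at a reaction energy of -16.8 kcal/mol in electronic energy between the separate, relaxed molecules of the two sides at ωB97M-V/def2-TZVP//B3LYP-D3(BJ)/def2-SVP in the gas phase on the exo meta path.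

One check remains: what do the barriers come to with the method that supplied the geometries? That method brings a barrier of 10.0 kcal/mol in electronic energy above the separated molecules at B3LYP-D3(BJ)/def2-SVP in the gas phase on the exo ortho path. It also brings a barrier of 7.7 kcal/mol in electronic energy above the separated molecules at B3LYP-D3(BJ)/def2-SVP in the gas phase on the endo meta path. Beside these stands a barrier of 5.6 kcal/mol in electronic energy above the separated molecules at B3LYP-D3(BJ)/def2-SVP in the gas phase on the endo ortho path. The fourth value is a barrier of 10.2 kcal/mol in electronic energy above the separated molecules at B3LYP-D3(BJ)/def2-SVP in the gas phase on the exo meta path.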